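Bonds to make and break, reading `CCO[C@@H:3]([CH:7]=[CH2:9])[O:5][C:6](N(C)C)=[CH2:1]>>CCO/[CH:3]=[CH:7]\[CH2:9][CH2:1][C:6](N(C)C)=[O:5]`: C1-C9 forms, O5-C3 breaks. Two bonds, then, and the rest is bookkeeping of double bonds.

Start with the reactant. C3 carries a hydrogen, the ethoxy group, the vinyl group made of C7 and C9, and O5. O5 links C3 to C6. C6 carries the dimethylamino group and a double bond to the methylene end C1. C1, C6, O5, C3, C7 and C9 are six atoms in an open chain, with a double bond at each end. C1 and C9 are its terminal carbons, and they are the ones that get joined.

Now the product. C1-C9 is the new bond, a carbon-carbon single bond between the two methylene ends. With O5-C3 broken, O5 is bonded to C6 alone. C6-O5 rises to a double bond. C6 is now the carbonyl carbon of a dimethylamide group. C1-C6 drops to a single bond. At the vinyl end, C3-C7 rises to a double bond and C7-C9 drops to a single bond. So the ethoxy group stands on a carbon-carbon double bond with one hydrogen on each of its carbons, and C9 and C1 form the link from C7 to C6. C3 is a stereocentre in the reactant. The product as drawn has the ethoxy group and the chain on the same side of the C3-C7 double bond. Neither drawn structure has a ring. At the saddle point the reacting atoms form a ring of six atoms, a boat, and all six bond changes belong to the same step.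

No structure was relaxed in a solvent: each number there rests on single points at the gas-phase geometries and is set against the gas phase; energies are electronic, at B3LYP-D3(BJ)/def2-SVP, the barrier counted from the minimum at the reactant end of the path; 0.5 kcal/mol or less counts as about the same.

The calculation gives this step a barrier of 17.1 kcal/mol in the gas phase.

The conductor-like model lowers the barrier by 0.4 kcal/mol in acetonitrile and lowers it by 0.2 kcal/mol in toluene: both count as about the same as in the gas phase.

SMD lowers the barrier by 0.3 kcal/mol in acetonitrile and lowers it by 0.5 kcal/mol in toluene: both count as about the same as in the gas phase.

Which of the two continuum models is used, the conductor-like one or SMD, moves the barrier by no more than 0.5 kcal/mol for either solvent.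

By charge is meant the IAO charge.

The labelled atoms as drawn are the methylene end C1, its neighbour C6, the bridging O5, the ethoxy-bearing C3 and the vinyl carbons C7 and C9; at them C1-C9 forms, O5-C3 breaks, C6-O5 and C3-C7 rise to double bonds, and C1-C6 and C7-C9 drop to single bonds.

At the transition state the labelled atoms bear 0.12 e more charge, signs aside, than at the reactant end of the path.

Take 100 steps computed alike whose labelled atoms bear over 0.10 e more charge, signs aside, at the transition state: acetonitrile in the conductor-like model lowers the barrier in 64 of them, leaves it about the same in 20 and raises it in 16; this step is among the 20 with about the same barrier; in SMD acetonitrile leaves this step's barrier about the same.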